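`C[Si](C)(C)[C:10]1=[CH:2][C@@H:8]2[O:11][C:3](=O)[C@@:1]1(F)[CH:4]=[CH:7]2>>O=[C:3]=[O:11].C[Si](C)(C)[c:10]1[c:1](F)[cH:4][cH:7][cH:8][cH:2]1`

`COc1ccc([C:10]2=[CH:2][C@@H:8]3[O:11][C:3](=O)[C@@:1]2(F)[CH:4]=[CH:7]3)cc1>>O=[C:3]=[O:11].COc1ccc(-[c:10]2[c:1](F)[cH:4][cH:7][cH:8][cH:2]2)cc1`

The two reactions drawn here belong to one class: read from left to right, each is a retro-Diels-Alder loss of carbon dioxide from the bicyclic adduct of a 2-pyrone and an alkyne.

What stays the same in both reactions is the bicyclic core and every bond that breaks in it. The core is a bridged lactone with two bridgehead carbons, C1 and C8. Three bridges join them: the alkene C10-C2, the alkene C4-C7, and the lactone bridge of C3 and O11, where C3 also carries a carbonyl oxygen. C1 bears a fluorine and C8 a hydrogen.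

Two bonds break, C1-C3 and C8-O11, and the drawing shows no new link between atoms that start apart. C3 leaves with O11 and its carbonyl oxygen as carbon dioxide, and O11-C3 rises to a double bond. The six carbons C1, C4, C7, C8, C2 and C10 already form one ring, and it comes out as a benzene ring with the fluorine still on C1.

The one group that changes stands on C10. In the trimethylsilyl member, a silicon with three methyl groups is bonded directly to C10. In the 4-methoxyphenyl member, C10 carries a benzene ring, with the methoxy group at the opposite corner of that ring. C10 keeps all its neighbours, and the group sits next to C1, an atom that gives up a bond.

Each product pair is carbon dioxide and a fluorobenzene with the varied group on the neighbouring ring carbon.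

The geometries come from the gas phase for both media; the zero of both barriers is the reactant at its lowest located minimum; a gap is called only where it is larger than 1.0 kcal/mol; the barriers are given in electronic energy, all of them at B3LYP-D3(BJ)/def2-SVP. The trimethylsilyl member's barrier stands at 13.2 kcal/mol and the 4-methoxyphenyl member's at 11.8 kcal/mol in the gas phase, a gap of 1.4 kcal/mol with the 4-methoxyphenyl member as the lower. In a conductor-like polarizable continuum model of acetonitrile the calculation gives 12.2 kcal/mol for the trimethylsilyl member and 10.6 kcal/mol for the 4-methoxyphenyl member: the two lie 1.6 kcal/mol apart, and the 4-methoxyphenyl member has the lower barrier. Going from the gas phase to the conductor-like model of acetonitrile, the barrier of the trimethylsilyl member moves by -1.0 kcal/mol, that of the 4-methoxyphenyl member by -1.2 kcal/mol; taken as the 4-methoxyphenyl member's barrier less the trimethylsilyl member's, the gap is -1.4 kcal/mol in the gas phase and -1.6 kcal/mol in the conductor-like model of acetonitrile, a move of 0.2 kcal/mol. For the 329 pairs counted in this class, which 247 reactions make up, the sizes of the moves have these medians: 1.0 kcal/mol for a barrier, 0.4 kcal/mol for a gap; for eight of ten gaps the move is 0.7 kcal/mol or less; the order that is called in the gas phase, in 129 pairs, stands in the conductor-like model of acetonitrile in 109, is turned round in none and is too close to call in 20; this pair is among those counted. If a further pair of this class is in question, the gap in the conductor-like model of acetonitrile is estimated as the gap in the gas phase, plus or minus 0.7 kcal/mol in eight cases of ten; against a gap's 0.4 kcal/mol, a barrier's own median move is 1.0 kcal/mol: twice as much or more; none of these numbers says how accurate the continuum model is. The gap of this pair moves by 0.2 kcal/mol, which lies within the 0.7 kcal/mol that covers eight cases of ten; the order of the two holds, with the 4-methoxyphenyl member the lower in the gas phase as in the conductor-like model of acetonitrile.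

How often such an estimate holds was counted on some computed cases of the class; for further cases it may hold less often.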